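What exactly is drawn? `CC[C:4](=[O:7])/[CH:9]=[CH:6]\[O:3][SiH3:1]>>CC/[C:4]([O:7][SiH3:1])=[CH:9]/[CH:6]=[O:3]` On the left the silyl group sits on O3. O3 is bonded to C6, which carries one hydrogen and is double-bonded to C9. C9 is joined to C4, and C4 bears the ethyl group and the carbonyl oxygen O7. Reading across to the right, O7-Si1 forms and O3-Si1 breaks. C4-C9 rises to a double bond, and so does C6-O3. O7-C4 drops to a single bond, and C9-C6 does the same. The step drawn here, read from left to right, is a 1,5-shift of a silyl group between the two oxygens of a silyl enol ether of a 1,3-dicarbonyl compound.

What has to be known before any number means something? First, how hard the transfer should be. The forecaster argued that silicon would readily accept a fifth ligand. It pictured silicon bridging both oxygens in the transition state. It reasoned that no charge separation would need to develop. The forecaster judged that such shifts should be intrinsically fast. Second, which end should lie lower. The forecaster reasoned that the ethyl group would stabilise the ketone carbonyl of the reactant better than anything stabilises an aldehyde carbonyl. It expected the product to gain a more substituted enol ether double bond at C4. It concluded that the lost ketone carbonyl should outweigh that gain and leave the product above the reactant.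

How high is the barrier, and in which currency? What follows is electronic energy at ωB97M-V/def2-TZVP on geometries from B3LYP-D3(BJ)/def2-SVP in the gas phase wherever nothing else is named, with each barrier counted from the minimum at the reactant end of the path. The calculation gives a barrier in electronic energy above the minimum at the reactant end of the path at ωB97M-V/def2-TZVP//B3LYP-D3(BJ)/def2-SVP in the gas phase that comes to 6.4 kcal/mol. As for the climb, the blind forecast of 18.0 kcal/mol for the barrier in electronic energy above the minimum at the reactant end of the path at ωB97M-V/def2-TZVP//B3LYP-D3(BJ)/def2-SVP in the gas phase was 11.6 kcal/mol too high.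

Is a bare electronic energy enough? Zero-point energy is the energy of vibration that a molecule keeps even in its lowest state. With that term included, the saddle point shows a barrier in electronic energy with zero-point energy above the minimum at the reactant end of the path at ωB97M-V/def2-TZVP//B3LYP-D3(BJ)/def2-SVP in the gas phase that comes to 6.5 kcal/mol. Next comes a barrier in enthalpy above the minimum at the reactant end of the path at ωB97M-V/def2-TZVP//B3LYP-D3(BJ)/def2-SVP in the gas phase that comes to 5.9 kcal/mol. Free energy then supplies a barrier in free energy (harmonic, 1 atm) above the minimum at the reactant end of the path at ωB97M-V/def2-TZVP//B3LYP-D3(BJ)/def2-SVP in the gas phase that comes to 7.5 kcal/mol. What of the low modes? Their treatment yields a barrier in free energy (low modes after Grimme, 1 atm) above the minimum at the reactant end of the path at ωB97M-V/def2-TZVP//B3LYP-D3(BJ)/def2-SVP in the gas phase that comes to 7.2 kcal/mol. And the standard state? One entry is a barrier in free energy (harmonic, 1 M) above the minimum at the reactant end of the path at ωB97M-V/def2-TZVP//B3LYP-D3(BJ)/def2-SVP in the gas phase that comes to 7.5 kcal/mol. Beside it stands a barrier in free energy (low modes after Grimme, 1 M) above the minimum at the reactant end of the path at ωB97M-V/def2-TZVP//B3LYP-D3(BJ)/def2-SVP in the gas phase that comes to 7.2 kcal/mol.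

Does the figure depend on the level, with the geometries left alone? With the saddle point and the minima on both sides kept as optimised at B3LYP-D3(BJ)/def2-SVP, the barrier in electronic energy above the minimum at the reactant end of the path in the gas phase comes to 6.3 kcal/mol at B3LYP-D3(BJ)/def2-SVP, 7.4 kcal/mol at M06-2X/def2-TZVP, 6.8 kcal/mol at ωB97X-D/def2-SVP, 7.0 kcal/mol at ωB97X-D/def2-TZVP and 6.4 kcal/mol at ωB97M-V/def2-TZVP. What does each level do against the level of the geometry? Set against B3LYP-D3(BJ)/def2-SVP, M06-2X/def2-TZVP//B3LYP-D3(BJ)/def2-SVP raises the barrier, counted from the minimum at the reactant end of the path, by 1.1 kcal/mol, both in electronic energy in the gas phase. For the next entry, set against B3LYP-D3(BJ)/def2-SVP, ωB97X-D/def2-SVP//B3LYP-D3(BJ)/def2-SVP moves the barrier, counted from the minimum at the reactant end of the path, by 0.5 kcal/mol, which counts as about the same, both in electronic energy in the gas phase. Its partner with the other basis set remains: set against B3LYP-D3(BJ)/def2-SVP, ωB97X-D/def2-TZVP//B3LYP-D3(BJ)/def2-SVP moves the barrier, counted from the minimum at the reactant end of the path, by 0.7 kcal/mol, which counts as about the same, both in electronic energy in the gas phase.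

Can a surrounding medium alter the picture? Going from the gas phase to a conductor-like polarizable continuum model of toluene at B3LYP-D3(BJ)/def2-SVP, in electronic energy, moves the barrier, counted from the minimum at the reactant end of the path, by 0.7 kcal/mol, which counts as about the same. For the other toluene model, going from the gas phase to the SMD (solvation model based on density) continuum model of toluene at B3LYP-D3(BJ)/def2-SVP, in electronic energy, moves the barrier, counted from the minimum at the reactant end of the path, by 0.6 kcal/mol, which counts as about the same. Acetonitrile comes next: going from the gas phase to a conductor-like polarizable continuum model of acetonitrile at B3LYP-D3(BJ)/def2-SVP, in electronic energy, lowers the barrier, counted from the minimum at the reactant end of the path, by 1.4 kcal/mol. With its second model, going from the gas phase to the SMD (solvation model based on density) continuum model of acetonitrile at B3LYP-D3(BJ)/def2-SVP, in electronic energy, lowers the barrier, counted from the minimum at the reactant end of the path, by 1.6 kcal/mol.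

Where does the step lead? The step has a reaction energy of 1.1 kcal/mol in electronic energy between the minima at the two ends of the path at B3LYP-D3(BJ)/def2-SVP in the gas phase. It also shows a reaction energy of 1.3 kcal/mol in electronic energy between the minima at the two ends of the path at ωB97M-V/def2-TZVP//B3LYP-D3(BJ)/def2-SVP in the gas phase. The blind forecast of 2.0 kcal/mol for the reaction energy in electronic energy between the minima at the two ends of the path at ωB97M-V/def2-TZVP//B3LYP-D3(BJ)/def2-SVP in the gas phase was 0.7 kcal/mol too high, which counts as a hit.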